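Let us start with what you can read straight off the drawing. The reactant is `C[CH:7](NN[CH:2]=[O:9])[OH:5]`. Look at C7: it carries a methyl group, a nitrogen, the hydrogen H7 and the hydroxyl oxygen O5, which in turn holds H5. Two nitrogens joined to each other link C7 to C2. And what sits on C2? Its own hydrogen, a nitrogen, and the doubly bonded oxygen O9, so this end of the chain is a formyl group on nitrogen.

Now the product, `C[C:7](NN[CH2:2][OH:9])=[O:5]`. Here C2 holds the former H7 and O9 holds the former H5, while C7 has given up its hydrogen and O5 has given up its own. Two hydrogens change places in the same step. C2-H7 forms and O9-H5 forms; C7-H7 breaks and O5-H5 breaks. C7-O5 rises to a double bond, and C2-O9 drops to a single bond. Count the reacting atoms round: C7, H7, C2, O9, H5, O5 and back to C7. At the transition state these atoms form a ring of six.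

What is left open? Where on the path does the transition state lie? How high is it? And how do the two hydrogen transfers stand against each other at the top? Let us walk along the path and see.

Two conventions come in here. On the energies, what follows is electronic energy at B3LYP-D3(BJ)/def2-SVP in the gas phase wherever nothing else is named, with each barrier counted from the minimum at the reactant end of the path. On the electronic bookkeeping, charges are IAO charges and bond orders are Wiberg bond orders in the IAO basis.

Take a point on the way up, and watch the two hydrogens: how long are their old bonds, and what distance separates each from its new partner? In the calculation, 27% into the stretch of the path in which the bonds change, the electronic energy at B3LYP-D3(BJ)/def2-SVP in the gas phase stands at 27.2 kcal/mol above the minimum at the reactant end of the path; C2-H7 is 1.93 Å long (bond order 0.04), O9-H5 is 1.71 Å long (0.09), C7-H7 is 1.12 Å long (0.87), O5-H5 is 0.96 Å long (0.78).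

Next, you go on to the top of the profile. Where is that? The computed path says that the transition state lies at 65% of the stretch of the path in which the bonds change. Look at the same four bonds there and read the carbon pair and the oxygen pair side by side. At this place, 65% into the stretch of the path in which the bonds change, the electronic energy at B3LYP-D3(BJ)/def2-SVP in the gas phase stands at 48.2 kcal/mol above the minimum at the reactant end of the path; C2-H7 is 1.36 Å long (bond order 0.50), O9-H5 is 1.45 Å long (0.25), C7-H7 is 1.47 Å long (0.39), O5-H5 is 1.06 Å long (0.61).

How does the path run as a whole? As computed, the path runs in one stage. And how do you place the saddle point between the two ends? Here judged by how far the bond changes have come, the transition state is central.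

Now the question of the two transfers. Take H7, the hydrogen that travels from carbon to carbon: at the transition state, C7-H7 and C2-H7 are about equally far along. How does that hydrogen stand against H5, the one that travels from oxygen to oxygen? On the forming side, at the transition state, O9-H5 is less advanced than C2-H7. On the breaking side, C7-H7 is further along than O5-H5 at the transition state.

That leaves the height. The path itself has a 48.2 kcal/mol barrier in electronic energy above the minimum at the reactant end of the path at B3LYP-D3(BJ)/def2-SVP in the gas phase. A single-point energy on the same geometries yields a 51.2 kcal/mol barrier in electronic energy above the minimum at the reactant end of the path at ωB97M-V/def2-TZVP//B3LYP-D3(BJ)/def2-SVP in the gas phase.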